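`C[Si](C)(C)/[CH:9]=[C:2](Cl)/[CH:7]=[CH:4]\[CH:11]=[CH:1]/[CH3:10]`

A trimethylsilyl group sits on C9 and a chlorine on the neighbouring C2 in this reaction: `C[Si](C)(C)/[CH:9]=[C:2](Cl)/[CH:7]=[CH:4]\[CH:11]=[CH:1]/[CH3:10]>>C[Si](C)(C)[CH2:9]/[C:2](Cl)=[CH:7]\[CH:4]=[CH:11]/[CH:1]=[CH2:10]`. H10 starts on C10, the methyl end of the chain on the left, and ends on C9, at the far end of the chain. C9 carries one hydrogen on the left and two on the right, while C10 carries three on the left and two on the right. The chlorine stays on C2 and the silyl group stays on C9. H10-C10 breaks and H10-C9 forms. In the same step, the double bonds shift along the chain: C2-C9 drops to a single bond, C7-C2 rises to a double bond, C4-C7 drops to a single bond, C11-C4 rises to a double bond, C1-C11 drops to a single bond and C10-C1 rises to a double bond.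

The step drawn here, read from left to right, is a [1,7]-sigmatropic hydrogen shift.

The saddle point and the minima on both sides were optimised at B3LYP-D3(BJ)/def2-SVP. On those structures, M06-2X/6-311+G(d,p) and PBE0-D3(BJ)/def2-TZVP are single points. A chemist planning around this step has plain questions. How high is the barrier at each of these levels? How far apart do the numbers lie? And what does each level give for the reaction energy?

Energies are given in electronic energy at B3LYP-D3(BJ)/def2-SVP in the gas phase, unless something else is named, and a barrier is counted from the reactant at its lowest located minimum. Start with the shifts. Going from B3LYP-D3(BJ)/def2-SVP to M06-2X/6-311+G(d,p)//B3LYP-D3(BJ)/def2-SVP, in electronic energy in the gas phase, raises the barrier, counted from the reactant at its lowest located minimum, by 4.4 kcal/mol. Next comes the other set of single points, where going from B3LYP-D3(BJ)/def2-SVP to PBE0-D3(BJ)/def2-TZVP//B3LYP-D3(BJ)/def2-SVP, in electronic energy in the gas phase, moves the barrier, counted from the reactant at its lowest located minimum, by 0.1 kcal/mol, which counts as about the same.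

Then the barriers themselves. For H10 passing from C10 to C9, the barrier in electronic energy above the reactant at its lowest located minimum in the gas phase, always with the saddle point and the minima on both sides as optimised at B3LYP-D3(BJ)/def2-SVP, comes to 18.8 kcal/mol at B3LYP-D3(BJ)/def2-SVP, 23.2 kcal/mol at M06-2X/6-311+G(d,p) and 18.9 kcal/mol at PBE0-D3(BJ)/def2-TZVP.

Now the two ends of the reaction. The optimised structures give a reaction energy of -2.8 kcal/mol in electronic energy between the separate, relaxed molecules of the two sides at B3LYP-D3(BJ)/def2-SVP in the gas phase. The next set of single points gives a reaction energy of -3.3 kcal/mol in electronic energy between the separate, relaxed molecules of the two sides at M06-2X/6-311+G(d,p)//B3LYP-D3(BJ)/def2-SVP in the gas phase. The remaining set gives a reaction energy of -3.4 kcal/mol in electronic energy between the separate, relaxed molecules of the two sides at PBE0-D3(BJ)/def2-TZVP//B3LYP-D3(BJ)/def2-SVP in the gas phase.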